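`C[C:9](=[NH:1])[O:4][CH2:7]/[CH:3]=[CH:6]/c1cccc(C#N)c1`

Six atoms make up the ring in which the bonds change: N1, C9, O4, C7, C3 and C6. The step as drawn is `C[C:9](=[NH:1])[O:4][CH2:7]/[CH:3]=[CH:6]/c1cccc(C#N)c1>>C[C:9]([NH:1][C@H:6](c1cccc(C#N)c1)[CH:3]=[CH2:7])=[O:4]`. The step drawn here, read from left to right, is a [3,3]-sigmatropic rearrangement of an allylic imidate to an amide (the Overman type).

Read the left side atom by atom. C9 carries a methyl group, a double bond to N1 and a single bond to O4. O4 leads on to C7, a methylene carbon, and C7 is joined to C3. C3 and C6 share a carbon-carbon double bond, and C6 carries the benzene ring with its cyano group. Count along the chain from N1 to C6 and there are six atoms in a row, so one new bond between the two ends closes the ring. The methyl group and the benzene ring with its cyano group stand outside the ring of six.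

Now the right side. N1 is bonded to C6, and that is the one bond that forms. O4-C7 breaks. The double bonds shift round the ring: C9-O4 rises to a double bond, C7-C3 rises to a double bond, N1-C9 drops to a single bond and C3-C6 drops to a single bond. C6 is now a stereocentre, bearing N1, C3, the benzene ring and a hydrogen. C7 is now the methylene end of a double bond.

At the saddle point the six atoms of this ring lie roughly as in the chair form of cyclohexane, not as in its boat form.

Two things need fixing for reading the path. Throughout, the bond orders are of Wiberg's kind, in the IAO basis and the charges are IAO charges. The setting, unless another is named: electronic energy, B3LYP-D3(BJ)/def2-SVP, the gas phase, with a barrier measured from the minimum at the reactant end of the path. The path has a single stage.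

Where does the transition state lie? The transition state comes at 44% of the stretch of the path in which the bonds change. Judged by how far the bond changes have come at the transition state, 47% on average (under 40% early, over 60% late), the transition state is central; the per cent of the stretch says where it lies on the way, which is another measure.

How high is the barrier? The calculation gives a 37.4 kcal/mol barrier at B3LYP-D3(BJ)/def2-SVP in the gas phase, in electronic energy, above the minimum at the reactant end of the path. Beside it stands a 41.5 kcal/mol barrier at ωB97M-V/def2-TZVP//B3LYP-D3(BJ)/def2-SVP in the gas phase, in electronic energy, above the minimum at the reactant end of the path.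

What do N1-C6, the new bond, and O4-C7, the one being lost, look like at the saddle point? 44% into the stretch of the path in which the bonds change, the electronic energy at B3LYP-D3(BJ)/def2-SVP in the gas phase stands at 37.4 kcal/mol above the minimum at the reactant end of the path; N1-C6 is 2.15 Å long (bond order 0.33), O4-C7 is 1.97 Å long (0.37).

Then the same two bonds, N1-C6 and O4-C7, come up again. 96% into that stretch the energy stands at 14.7 kcal/mol; N1-C6 is 1.60 Å long (bond order 0.88), O4-C7 is 2.38 Å long (0.04). From the point at 96% of that stretch the energy has 26.4 kcal/mol yet to fall to the minimum at the product end of the path. The step as a whole has a reaction energy of -11.7 kcal/mol at B3LYP-D3(BJ)/def2-SVP in the gas phase, in electronic energy, between the minima at the two ends of the path.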